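A cyanate group sits on an allylic methylene, and a hydroxymethyl group sits on the far carbon of the alkene: that is the starting material on the left of `OC/[CH:7]=[CH:9]/[CH2:5][O:3][C:4]#[N:8]>>OC[C@@H:7]([N:8]=[C:4]=[O:3])[CH:9]=[CH2:5]`. Go along the chain from the cyanate end. N8 is triply bonded to C4, C4 is singly bonded to O3, and O3 is joined to the methylene carbon C5. C5 is attached to C9, and C9 is doubly bonded to C7. C7 carries one hydrogen and the hydroxymethyl group, so each alkene carbon bears one hydrogen and one oxygen-bearing methylene.

On the right of the arrow the same atoms are joined differently. N8 now stands on C7, with C4 between N8 and O3 as an isocyanate group. C5 has lost its oxygen and is the terminal methylene of a vinyl group, and C9 is the inner carbon of that vinyl group. C7 has become a stereocentre, drawn as one configuration, carrying hydrogen, the hydroxymethyl group, N8 and C9.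

Count the changes. One bond forms, N8-C7, and one breaks, O3-C5. Four further bonds change order: C4-O3 rises to a double bond, N8-C4 drops to a double bond, C5-C9 rises to a double bond, and C9-C7 drops to a single bond. This is one molecule reorganising, with the three-atom cyanate unit walking from one end of the three-carbon allyl unit to the other. At the saddle point the reacting atoms form a ring of six atoms: C7, C9, C5, O3, C4 and N8. The hydroxymethyl group is no part of the reacting atoms, and its hydroxyl is the same on both sides of the arrow. For anyone planning to make this isocyanate, the question is how high that saddle point stands.

Each number in a solvent rests on single points at the gas-phase geometries, in electronic energy at B3LYP-D3(BJ)/def2-SVP, and is set against the gas phase; the barrier is counted from the minimum at the reactant end of the path; up to 0.5 kcal/mol counts as about the same. The calculation gives this step a barrier of 7.8 kcal/mol in the gas phase. With the conductor-like model, acetonitrile lowers the barrier by 1.0 kcal/mol; toluene lowers it by 0.5 kcal/mol: the second counts as about the same as in the gas phase. C7 keeps its hydrogen and its hydroxymethyl group through the step. With SMD, acetonitrile lowers the barrier by 1.5 kcal/mol; toluene lowers it by 0.9 kcal/mol. C4 is bonded to both O3 and N8 on each side of the arrow. Which of the two continuum models is used, the conductor-like one or SMD, moves the barrier by no more than 0.5 kcal/mol for either solvent. O3 ends up as the oxygen of the isocyanate group, doubly bonded to C4. By charge is meant the IAO charge. As drawn, the labelled atoms are C5, C9 and C7 of the allyl chain and O3, C4 and N8 of the cyanate group, and at them N8-C7 forms, O3-C5 breaks, C4-O3 and C5-C9 rise to double bonds, N8-C4 drops to a double bond and C9-C7 drops to a single bond. Signs aside, the labelled atoms bear 0.17 e more charge at the transition state than at the reactant end of the path. Take 100 steps computed alike whose labelled atoms bear over 0.10 e more charge, signs aside, at the transition state: acetonitrile in the conductor-like model lowers the barrier in 64 of them, leaves it about the same in 21 and raises it in 15; this step is among the 64 with the lower barrier; in SMD acetonitrile lowers this step's barrier.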